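Read off the drawing `C=[C:6](C/[CH:9]=[CH:4]\N)[C:1](C)=O>>C=[C:6]1C[CH:9]1[CH:4](N)[C:1](C)=O`, C1 is a carbonyl carbon that carries the oxygen and a methyl group, and it is bonded to C6. C6 carries a terminal methylene group through a double bond, and its third neighbour is a methylene carbon bonded to C9. C9 and C4 share a double bond, each of them bears one hydrogen, and C4 also bears the amino group. The methylene link on C9 and the amino group on C4 stand cis across that double bond. Both molecules are neutral, and the change is a single step from one molecule to an isomer of it. Its class: steps of two public data sets, computed anew, in which bonds between the same elements form, break and change their order in the same pattern.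

Which bonds change? One bond breaks: C1-C6, so the carbonyl carbon parts from C6. Two bonds form: C1-C4 joins the carbonyl carbon to the carbon that bears the amino group, and C6-C9 joins the two ends of the methylene link. C4-C9 drops to a single bond.

How do these bonds lie at the saddle point? There, C1, C4, C9 and C6 form a ring of four atoms, and its four sides are C1-C4, C4-C9, C6-C9 and C1-C6.

What is new in the product? It has a three-membered ring of C6, C9 and the methylene carbon between them, and C6 keeps its terminal methylene group. Outside the ring, C9 now bears C4, which holds one hydrogen, the amino group and the carbonyl carbon C1 with its oxygen and methyl group.

Gas phase, electronic energies, barriers from the minimum at the reactant end of the path; the geometries come from B3LYP-D3(BJ)/def2-SVP. This step's barrier is 86.4 kcal/mol at B3LYP/def2-SVP and 85.5 kcal/mol at B3LYP-D3(BJ)/def2-SVP: it moves by -0.9 kcal/mol. Of its class 256 steps are computed alike: for them that move has a median of -0.5 kcal/mol, and eight of ten lie between -1.8 kcal/mol and +0.2 kcal/mol: this step lies inside that span. A small median move, -0.5 kcal/mol: what counts on a next step of this class computed alike is the allowance, 1.3 kcal/mol around the barrier at B3LYP/def2-SVP with the median added: it held in eight of ten or more of these steps. This step's own sum, 85.9 kcal/mol, misses its barrier at B3LYP-D3(BJ)/def2-SVP by 0.4 kcal/mol: within the allowance; taken as it is, the barrier at B3LYP/def2-SVP misses that at B3LYP-D3(BJ)/def2-SVP by 0.9 kcal/mol; this step is itself among the 256 steps counted.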